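The forecaster could see the drawn structures, the bonds that change and the method that was to be used; it could see no energy, no length and no geometry of the saddle point. The reactant is `ON=C1CCC1`, with labels `O[N:9]=[C:8]1C[CH2:1]C1`: a four-membered carbon ring in which C8 carries a double bond to the nitrogen N9, and N9 bears a hydroxyl group. C1 is the ring carbon opposite C8, with one ring carbon between them on either side. In the step, H1 moves within the molecule. C1-H1 breaks and N9-H1 forms. The product as drawn, `O[NH:9][C+:8]1C[CH-:1]C1`, has a formal negative charge on C1 and a formal positive charge on C8.

The forecaster reasoned that the electron pair of the old bond would stay on C1 and that C8 would be left as a cation. It judged that neither charge would be well stabilised (mistakenly for the cation, which the lone pair on N9 stabilises as an iminium ion), and it reasoned that separating charge without any surrounding medium would be very costly. The product should therefore lie high above the reactant. From that the forecaster inferred that the transition state would look like the end closer to it in energy. The forecaster also pictured an awkward transfer, in which the ring would have to pucker and the oxime would have to bend toward C1. It argued that a saturated carbon would be a poor proton donor and that the nitrogen would be a weak base. The barrier was expected to approach the energy of the product. The hydrogen was expected to be mostly handed over at the top, with the bond to carbon stretched beyond its normal length and the bond to nitrogen close to made.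

Now to the optimised structures, starting with the hydrogen itself. The bond to carbon starts from a C1-H1 distance of 1.10 Å at the reactant end of the path, and at the saddle point the calculation finds a C1-H1 distance of 1.77 Å at the transition state. On this distance, the forecast of 1.45 Å for C1-H1 came out 0.32 Å too short. The new bond to nitrogen shows an N9-H1 distance of 1.18 Å, against an N9-H1 distance of 1.02 Å at the product end of the path. The blind forecast of 1.28 Å for N9-H1 at the transition state came out 0.10 Å too long, which counts as a hit.

How far have the bonds come by then? A word on the measure: bond orders are Wiberg bond orders in the IAO basis and charges are IAO charges, at B3LYP-D3(BJ)/def2-SVP. In these terms N9-H1 has covered 69% of the way to its product bond order at the transition state, and C1-H1 has covered 67% of the way to its product bond order. The saddle point also has N9-C8 with a bond order of 1.33. As for the course of the path, along the path the bonds change in one stage. Regarding where the top sits along it, the blind forecast that the transition state would be late holds: this is a late transition state.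

What remains is the height of the climb. For the energies, the level is ωB97M-V/def2-TZVP//B3LYP-D3(BJ)/def2-SVP in the gas phase and the energies are given in electronic energy, unless something else is named; a barrier is counted from the minimum at the reactant end of the path. The product end comes with a reaction energy of 89.7 kcal/mol in electronic energy between the minima at the two ends of the path at ωB97M-V/def2-TZVP//B3LYP-D3(BJ)/def2-SVP in the gas phase. For the step itself the computed result is a 98.2 kcal/mol barrier in electronic energy above the minimum at the reactant end of the path at ωB97M-V/def2-TZVP//B3LYP-D3(BJ)/def2-SVP in the gas phase. Set against that number, the blind forecast of 88.0 kcal/mol for the barrier in electronic energy above the minimum at the reactant end of the path at ωB97M-V/def2-TZVP//B3LYP-D3(BJ)/def2-SVP in the gas phase came out 10.2 kcal/mol too low.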